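Study notes on one step, drawn as `[BH3-:3][NH3+:1].COC[C:8](c1cccc(Cl)c1)=[O:2]>>[BH2:3][NH2:1].COC[C@H:8](c1cccc(Cl)c1)[OH:2]`.

On seeing the two structures the forecaster thought of one cyclic event, in which H3 would leave B3 for C8 and H1 would leave N1 for O2. As drawn, from left to right, this step is a transfer of two hydrogens from an amine borane to a carbonyl group. Partner A is `[BH3-:3][NH3+:1]`, which bears N1, B3, H3 and H1, and partner B is `COC[C:8](=[O:2])c1cccc(Cl)c1`, which bears O2 and C8.

Reading the drawing before anything else: partner A has boron and nitrogen joined by one bond, three hydrogens on each, with a formal minus on boron and a formal plus on nitrogen. In partner B, C8 bears the methoxymethyl group and an aryl ring with chlorine at the meta position, and O2 is the carbonyl oxygen on C8. Two bonds form, H1-O2 and H3-C8, and two break, H1-N1 and B3-H3. C8-O2 drops to a single bond. On the right of the arrow, C8 carries the former H3 and O2 carries the former H1.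

The forecaster reasoned that the hydrogen on boron would be hydride-like and that the hydrogen on nitrogen would be proton-like. It argued that this polarization would suit the polarization of the carbonyl group. The forecaster reasoned that conjugation with the aryl ring would deactivate C8 somewhat and would slow the arrival of H3. The meta chlorine should pull electron density inductively and should sharpen the electrophilicity of C8. The methoxymethyl group should withdraw weakly through its ether oxygen. The forecaster inferred a barrier height above the precomplex from these effects.

For the saddle point, the forecaster reasoned that the transfer of H3 would lead, since B3-H3 should be the weaker and more polarizable bond and C8 should be the electron-poor site. B3-H3 should be clearly stretched at that point. The forecaster expected the transfer of H1 to lag, with H1-N1 stretched modestly and H1 still away from O2. The forecaster concluded that the saddle point would be central on the path.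

Now the calculation, one thing at a time. How high is the climb? What follows is electronic energy at ωB97M-V/def2-TZVP on geometries from B3LYP-D3(BJ)/def2-SVP in the gas phase wherever nothing else is named, with each barrier counted from the complex of the two partners. The barrier in electronic energy above the complex of the two partners in the gas phase, always with the saddle point and the minima on both sides as optimised at B3LYP-D3(BJ)/def2-SVP, comes to 14.2 kcal/mol at B3LYP-D3(BJ)/def2-SVP, 19.2 kcal/mol at B3LYP/6-31G(d), 11.2 kcal/mol at PBE0-D3(BJ)/def2-SVP, 15.4 kcal/mol at ωB97X-D/def2-SVP and 16.3 kcal/mol at ωB97M-V/def2-TZVP. The blind forecast of 23.0 kcal/mol for the barrier in electronic energy above the complex of the two partners at ωB97M-V/def2-TZVP//B3LYP-D3(BJ)/def2-SVP in the gas phase lies 6.7 kcal/mol over the calculated value. The step as a whole comes with a reaction energy of -16.0 kcal/mol in electronic energy between the minima at the two ends of the path at ωB97M-V/def2-TZVP//B3LYP-D3(BJ)/def2-SVP in the gas phase.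

What sort of saddle point is this? It has a single imaginary frequency of 839i cm-1, and the path has a single stage.

Geometry next, starting at boron. The optimised structures have B3-H3 at 1.23 Å at the reactant end of the path and B3-H3 at 1.37 Å at the transition state. The forecast of 1.40 Å for B3-H3 is 0.03 Å longer than the calculated value and counts as a hit. On the carbon side there are H3-C8 at 1.40 Å and H3-C8 at 1.11 Å at the product end of the path.

Now the second hydrogen, kept apart in my head from the first. Its bond to nitrogen has H1-N1 at 1.03 Å at the reactant end of the path and H1-N1 at 1.16 Å at the transition state. Its contact with oxygen at the saddle point has H1-O2 at 1.34 Å. The forecast of 1.45 Å for H1-O2 is 0.11 Å longer than the calculated value. For reference there is also H1-O2 at 0.97 Å at the product end of the path.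

Frontier orbitals come next. The gap from the HOMO of partner A to the LUMO of partner B at B3LYP-D3(BJ)/def2-SVP, 5.3 eV, is smaller than the gap from the HOMO of partner B to the LUMO of partner A at B3LYP-D3(BJ)/def2-SVP, 7.0 eV.

Where does the charge go? Bond orders are Wiberg bond orders in the IAO basis and charges are IAO charges, at B3LYP-D3(BJ)/def2-SVP. Partner A has given up 0.27 e of charge at the transition state, and partner B has taken up 0.27 e of charge at the transition state. On the oxygen, the calculation has O2 with a charge of -0.43 e at the reactant end of the path and O2 with a charge of -0.55 e at the transition state. The migrating hydrogen on boron has H3 with a charge of -0.05 e at the reactant end of the path and H3 with a charge of 0.04 e at the transition state.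

Then the price of bending the partners into shape. The electronic distortion energy of partner B at B3LYP-D3(BJ)/def2-SVP in the gas phase, 15.1 kcal/mol, is smaller than that of partner A, 21.9 kcal/mol. Against that stands an electronic interaction energy of -36.0 kcal/mol between the two distorted partners at the transition state at B3LYP-D3(BJ)/def2-SVP in the gas phase.

Final question for these notes: how far has each bond come at the saddle point? The bond order of H1-O2 at the transition state, 0.31, is smaller than that of H3-C8, 0.41, and the bond order of B3-H3 at the transition state, 0.51, is smaller than that of H1-N1, 0.58. Between the heavy atoms the structure has C8-O2 with a bond order of 1.33 at the transition state and B3-N1 with a bond order of 0.92. B3-H3 has made 48% of its change in bond order, and H3-C8 has made 44% of its change in bond order. B3-H3 and H3-C8 are about equally far along at the transition state. H1-O2 has made 31% of its change in bond order at the transition state, and H1-N1 has made 31% of its change in bond order. On average the four forming and breaking bonds stand at 39% of their change in bond order. On the position of the saddle point along the path: the blind forecast that the transition state would be central does not hold: the saddle point is early.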